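`Cl[C:3]1=[CH:8][CH:5]=[CH:9]C1.C1COC([CH:4]=[O:1])O1`

Chlorine sits on C3 of the diene `Cl[C:3]1=[CH:8][CH:5]=[CH:9]C1`, and C3 is one of the two ring carbons that take a new bond; the other, C9, carries hydrogen. The aldehyde partner brings C4 and O1, and the group that varies stands on C4, an atom that gains a bond. In `[O:1]=[CH:4]C1OCCO1` that group is 1,3-dioxolan-2-yl, with two ring oxygens on the carbon bonded to C4. In `O=CC(F)F` it is difluoromethyl, with two fluorines on that carbon. The 1,3-dioxolan-2-yl member runs `Cl[C:3]1=[CH:8][CH:5]=[CH:9]C1.C1COC([CH:4]=[O:1])O1>>Cl[C@@:3]12C[C@@H:9]([CH:5]=[CH:8]1)[O:1][C@@H:4]2C1OCCO1`. Two bonds form, C3-C4 and C9-O1. In the drawn product C8-C5 rises to a double bond, while C3-C8, C5-C9 and C4-O1 each drop to a single bond.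

Which member should have the lower barrier? The forecaster judged that two fluorines would pull electron density from the carbonyl carbon harder than two ring oxygens. It reasoned, mistakenly, that the lone pairs of those oxygens would partly offset their inductive pull; a saturated carbon keeps those lone pairs out of conjugation with the carbonyl. The difluoromethyl group should lower the accepting orbital of the carbonyl further. The forecaster expected the difluoromethyl member to have the lower barrier and guessed a size for the gap.

Unless the sentence names something else, read every energy as electronic energy at ωB97M-V/def2-TZVP on geometries from B3LYP-D3(BJ)/def2-SVP in the gas phase and every barrier as measured from the separated molecules. The blind forecast that the difluoromethyl member would have the lower barrier does not hold: the barrier in electronic energy above the separated molecules at ωB97M-V/def2-TZVP//B3LYP-D3(BJ)/def2-SVP in the gas phase for the 1,3-dioxolan-2-yl member, 16.0 kcal/mol, is lower than that for the difluoromethyl member, 18.6 kcal/mol. As to the size of the gap, the blind forecast of 2.5 kcal/mol for the gap by which the difluoromethyl member would lie below the other, both barriers taken in electronic energy above the separated molecules at ωB97M-V/def2-TZVP//B3LYP-D3(BJ)/def2-SVP in the gas phase, came out 5.1 kcal/mol too large. Read from one member to the other, the barrier in electronic energy above the separated molecules at ωB97M-V/def2-TZVP//B3LYP-D3(BJ)/def2-SVP in the gas phase of the 1,3-dioxolan-2-yl member lies 2.6 kcal/mol below that of the difluoromethyl member.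

What do the two saddle points look like? Both paths pass through an exo transition state in which the reacting atoms form a ring of six atoms. Bond orders are Wiberg bond orders in the IAO basis, at B3LYP-D3(BJ)/def2-SVP. The varied group stands on C4, and C3-C4 is the new bond at that atom. In the optimised structures, C3-C4 at the transition state of the difluoromethyl member, 2.03 Å, is longer than that bond at the transition state of the 1,3-dioxolan-2-yl member, 1.99 Å. With C9-O1 added, the full pairs are 2.03 Å for C3-C4 and 2.07 Å for C9-O1 at the transition state of the difluoromethyl member and 1.99 Å for C3-C4 and 2.09 Å for C9-O1 at the transition state of the 1,3-dioxolan-2-yl member. The two members are about the same in the C9-O1 distance, the share of its change in bond order that C3-C4 has made and the share of its change in bond order that C9-O1 has made, all at the transition state. C3-C4 is further along than C9-O1 at the transition state of the 1,3-dioxolan-2-yl member. As for the place of the saddle point on the path, the transition state is central in both members.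

Where does the step end? The adduct of the 1,3-dioxolan-2-yl member is `Cl[C@]12C=C[C@H](C1)O[C@@H]2C1OCCO1`, and that of the difluoromethyl member is `FC(F)[C@@H]1O[C@H]2C=C[C@]1(Cl)C2`. The reaction energy in electronic energy between the separate, relaxed molecules of the two sides at ωB97M-V/def2-TZVP//B3LYP-D3(BJ)/def2-SVP in the gas phase for the difluoromethyl member, -16.7 kcal/mol, and that for the 1,3-dioxolan-2-yl member, -16.9 kcal/mol, are about the same.

How do the barriers stand with the method used for the geometries? For that method, the barrier in electronic energy above the separated molecules at B3LYP-D3(BJ)/def2-SVP in the gas phase for the difluoromethyl member, 12.9 kcal/mol, is higher than that for the 1,3-dioxolan-2-yl member, 10.3 kcal/mol.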